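Take nothing on trust, the drawing included. The reactant end of the path holds two molecules, and the step as drawn is `CC(=O)[C:7]#[N+:8][N-:3]C.CC[C:6](C)=[CH2:1]>>CC[C@:6]1(C)[C:7](C(C)=O)=[N:8][N:3](C)[CH2:1]1`. The step drawn here, read from left to right, is a 1,3-dipolar cycloaddition of a nitrile imine to an alkene.

Read the left side atom by atom. C7 carries the acetyl group and is drawn triple-bonded to N8. N8 bears the formal positive charge and is joined to N3, which bears the formal negative charge and a methyl group. N8 is the middle atom of that chain of three, with C7 and N3 at its ends. In the alkene, C6 carries a methyl and an ethyl group and is drawn double-bonded to the methylene end, C1.

Now the right side. A ring of five atoms stands there: C6, C7, N8, N3 and C1. Two bonds form, C7-C6 and N3-C1. C7 is joined to C6, the carbon with the methyl and ethyl groups, and N3 is joined to the methylene carbon C1. C6-C1 drops to a single bond. C7-N8 is drawn triple on the left and double on the right. C7 keeps its acetyl group and N3 keeps its methyl group.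

A drawing holds bonds alone; distances and energies come from the calculation. The terms of every figure come next: the level here is B3LYP-D3(BJ)/def2-SVP in the gas phase and the kind of energy electronic energy, save where another is named; a barrier is measured from the complex of the two partners. Bond orders are Wiberg bond orders in the IAO basis.

Start with the atoms that must meet. How far does C7 stand from C6, and N3 from C1? Once 3% of the stretch of the path in which the bonds change lies behind, the electronic energy at B3LYP-D3(BJ)/def2-SVP in the gas phase has come to 7.8 kcal/mol above the complex of the two partners; C7-C6 measures 2.66 Å (bond order 0.06), N3-C1 measures 2.69 Å (0.06).

Where does the transition state lie? The transition state is reached at 30% of the stretch of the path in which the bonds change.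

How high does it stand? The climb comes out as a barrier above the complex of the two partners, in electronic energy at B3LYP-D3(BJ)/def2-SVP in the gas phase that comes to 11.0 kcal/mol. Beside it stands a barrier above the complex of the two partners, in electronic energy at ωB97M-V/def2-TZVP//B3LYP-D3(BJ)/def2-SVP in the gas phase that comes to 14.0 kcal/mol.

Is that transition state early or late, judged by the bonds themselves? Judged by how far the bond changes have come at the transition state, 21% on average (under 40% early, over 60% late), the transition state is early; the per cent of the stretch says where it lies on the way, which is another measure. The path has a single stage.

Back to the two new bonds, then, at a point further on. What do C7-C6 and N3-C1 measure there? Once 74% of the stretch of the path in which the bonds change lies behind, the electronic energy at B3LYP-D3(BJ)/def2-SVP in the gas phase has come to 14.5 kcal/mol below the complex of the two partners; C7-C6 measures 1.75 Å (bond order 0.83), N3-C1 measures 2.01 Å (0.70).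

From the point at 74% of that stretch the energy has 46.7 kcal/mol yet to fall to the minimum at the product end of the path. The calculation gives a reaction energy between the minima at the two ends of the path, in electronic energy at B3LYP-D3(BJ)/def2-SVP in the gas phase that comes to -61.2 kcal/mol.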